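In `[CH3:3][OH:5].C[C:9](C)=[N:1]c1cccc(C#N)c1>>[CH2:3]=[O:5].C[CH:9](C)[NH:1]c1cccc(C#N)c1` the bonds to be made are H3-C9 and H5-N1, and the bonds to be broken are H3-C3 and O5-H5. The step drawn here, read from left to right, is an uncatalysed transfer of two hydrogens from an alcohol to an imine. The alcohol is methanol, `[CH3:3][OH:5]`: C3 carries three hydrogens, H3 among them, and O5 carries H5 with C3 as its other partner. The imine, `C[C:9](C)=[N:1]c1cccc(C#N)c1`, has a double bond between C9 and N1. C9 carries two methyl groups, and N1 carries a benzene ring as its second substituent, with a cyano group meta to N1 on that ring. On the product side stand formaldehyde, `[CH2:3]=[O:5]`, and the amine `C[CH:9](C)[NH:1]c1cccc(C#N)c1`. In formaldehyde C3 has two hydrogens and O5 as its only other partner, and C3-O5 rises to a double bond. In the amine C9-N1 drops to a single bond. H3, C9 and the two methyl groups form an isopropyl group on N1. N1 has three partners: the former H5, C9 and the ring carbon. H3 passes from one carbon to another, H5 from an oxygen to a nitrogen. No atom on either side bears a formal charge. The geometries come from B3LYP-D3(BJ)/def2-SVP and stay the same at both levels; reaction energies are differences between the separate, relaxed molecules of the two sides; the energies are electronic, in the gas phase. The reaction energy of this step is -3.1 kcal/mol at B3LYP-D3(BJ)/def2-SVP, 0.4 kcal/mol at B3LYP-D3(BJ)/def2-TZVP, a shift of +3.5 kcal/mol; the reaction energy's sign turns between the two levels. Over 168 counted steps of this class, shifts run from +1.2 kcal/mol to +3.2 kcal/mol in eight cases of ten, with a median of +2.1 kcal/mol; this step, one of those counted, lies over that span. For a further step of this class, add 2.1 kcal/mol to its reaction energy at B3LYP-D3(BJ)/def2-SVP to estimate the one at B3LYP-D3(BJ)/def2-TZVP, with a margin of 1.1 kcal/mol (how far the span above reaches from its median); what the margin covers is the shift's spread among the counted steps, not the error of either level. Worked on this step, -3.1 kcal/mol plus 2.1 kcal/mol makes -1.0 kcal/mol, where B3LYP-D3(BJ)/def2-TZVP gives 0.4 kcal/mol; 1.4 kcal/mol apart, outside the margin.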